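I start with the ring in which the bonds change, and I read it off the drawn reaction: `Cl[c:1]1o[cH:3][cH:4][cH:6]1.Fc1cc(F)cc([CH:5]=[O:9])c1>>Fc1cc(F)cc([C@@H:5]2[C@@H:3]3O[C@@:1](Cl)([CH:6]=[CH:4]3)[O:9]2)c1`. Six atoms make that ring. C1, C6, C4 and C3 come from `Cl[c:1]1[cH:6][cH:4][cH:3]o1`, and C5 and O9 come from `[O:9]=[CH:5]c1cc(F)cc(F)c1`. Two new bonds close it: C3-C5 forms and C1-O9 forms. C5-O9 drops to a single bond. C3-C4 drops to a single bond, and so does C6-C1. C4-C6 rises to a double bond. The chlorine stays on C1. The transition state is exo. The step drawn here, read from left to right, is a hetero-Diels-Alder reaction of a diene with a heterodienophile.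

That settles the step. Now the questions. How high is its barrier? What happens to that number when I count a different kind of energy? What happens when I change the level, and then the medium?

I commit to a reference point. Unless something else is named, barriers are counted from the separated molecules and given in electronic energy, in the gas phase, at ωB97M-V/def2-TZVP//B3LYP-D3(BJ)/def2-SVP. In the calculation the saddle point carries a barrier of 23.0 kcal/mol at ωB97M-V/def2-TZVP//B3LYP-D3(BJ)/def2-SVP in the gas phase, in electronic energy, above the separated molecules.

I take the kinds of energy one at a time. Zero-point energy goes on, and I write down a barrier of 24.1 kcal/mol at ωB97M-V/def2-TZVP//B3LYP-D3(BJ)/def2-SVP in the gas phase, in electronic energy with zero-point energy, above the separated molecules. Enthalpy is next, with a barrier of 23.5 kcal/mol at ωB97M-V/def2-TZVP//B3LYP-D3(BJ)/def2-SVP in the gas phase, in enthalpy, above the separated molecules. Now free energy, in its harmonic form, which comes out as a barrier of 37.6 kcal/mol at ωB97M-V/def2-TZVP//B3LYP-D3(BJ)/def2-SVP in the gas phase, in free energy (harmonic, 1 atm), above the separated molecules. I turn to the low modes, and their treatment yields a barrier of 38.6 kcal/mol at ωB97M-V/def2-TZVP//B3LYP-D3(BJ)/def2-SVP in the gas phase, in free energy (low modes after Grimme, 1 atm), above the separated molecules.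

One choice remains. The standard state of a dissolved species is the reference concentration to which its free energy refers. On that reference the harmonic treatment yields a barrier of 35.7 kcal/mol at ωB97M-V/def2-TZVP//B3LYP-D3(BJ)/def2-SVP in the gas phase, in free energy (harmonic, 1 M), above the separated molecules. The low-mode treatment on that reference yields a barrier of 36.7 kcal/mol at ωB97M-V/def2-TZVP//B3LYP-D3(BJ)/def2-SVP in the gas phase, in free energy (low modes after Grimme, 1 M), above the separated molecules.

Next I hold the geometries fixed and change the level. One set of structures, the saddle point and the minima on both sides as optimised at B3LYP-D3(BJ)/def2-SVP, gives a barrier in electronic energy above the separated molecules in the gas phase of 22.6 kcal/mol at B3LYP-D3(BJ)/def2-SVP, 22.6 kcal/mol at M06-2X/6-311+G(d,p), 18.4 kcal/mol at PBE0-D3(BJ)/def2-SVP and 23.0 kcal/mol at ωB97M-V/def2-TZVP. I take each shift against the geometry's own level in turn. Going from B3LYP-D3(BJ)/def2-SVP to M06-2X/6-311+G(d,p)//B3LYP-D3(BJ)/def2-SVP, in electronic energy in the gas phase, moves the barrier, counted from the separated molecules, by 0.0 kcal/mol: the two values count as about the same. Going from B3LYP-D3(BJ)/def2-SVP to PBE0-D3(BJ)/def2-SVP//B3LYP-D3(BJ)/def2-SVP, in electronic energy in the gas phase, lowers the barrier, counted from the separated molecules, by 4.2 kcal/mol.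

Last comes the medium. I place a continuum around the molecules, and I go through the models one by one. The barrier, counted from the separated molecules, moves by 0.3 kcal/mol on the way from the gas phase into a conductor-like polarizable continuum model of acetonitrile, at B3LYP-D3(BJ)/def2-SVP, in electronic energy: the two values count as about the same. The barrier, counted from the separated molecules, moves by 0.7 kcal/mol on the way from the gas phase into the SMD (solvation model based on density) continuum model of acetonitrile, at B3LYP-D3(BJ)/def2-SVP, in electronic energy: the two values count as about the same. Then I switch to the second medium. The barrier, counted from the separated molecules, moves by 0.1 kcal/mol on the way from the gas phase into a conductor-like polarizable continuum model of toluene, at B3LYP-D3(BJ)/def2-SVP, in electronic energy: the two values count as about the same. The barrier, counted from the separated molecules, moves by 0.0 kcal/mol on the way from the gas phase into the SMD (solvation model based on density) continuum model of toluene, at B3LYP-D3(BJ)/def2-SVP, in electronic energy: the two values count as about the same.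

That leaves the far end of the path, the bridged product `Fc1cc(F)cc([C@H]2O[C@]3(Cl)C=C[C@H]2O3)c1`. The step has a reaction energy of 12.7 kcal/mol at B3LYP-D3(BJ)/def2-SVP in the gas phase, in electronic energy, between the minima at the two ends of the path. It has a reaction energy of 4.7 kcal/mol at ωB97M-V/def2-TZVP//B3LYP-D3(BJ)/def2-SVP in the gas phase, in electronic energy, between the minima at the two ends of the path.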